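`C[CH:2]=[N+:7]=[N-:8].NC(=O)[CH:1]=[CH2:4]`

Nothing here is taken on trust; each claim waits for its number.

Five atoms make up the ring in which the bonds change: C2, N7 and N8 come from `C[CH:2]=[N+:7]=[N-:8]`, C1 and C4 from `NC(=O)[CH:1]=[CH2:4]`. In the first molecule C2 bears a methyl group and is joined to N7, which is joined to the terminal N8; as drawn, N7 has a positive formal charge and N8 a negative one. In the second molecule C1 bears the amide group, and C4 is a methylene end. The product is `C[C@H:2]1[N:7]=[N:8][CH2:4][C@H:1]1C(N)=O`, a ring of five atoms with no formal charges drawn. Reading the two sides against each other, C2-C1 forms and N8-C4 forms. C2-N7 drops to a single bond, and C1-C4 drops to a single bond as well. That is all the drawings can say.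

What do they leave open? How high is the barrier? Where on the path does the transition state lie? Do the two new bonds change together or one after the other? Does the path have one stage or several?

Two conventions have to be fixed if any number is to mean something. For what follows, energies are given in electronic energy at B3LYP-D3(BJ)/def2-SVP in the gas phase, unless something else is named, and a barrier is counted from the complex of the two partners. Also, the bond orders are of Wiberg's kind, in the IAO basis and the charges are IAO charges.

Begin at the reactant end and look at the two gaps that have to close, from C2 to C1 and from N8 to C4. In the calculation, 1% into the stretch of the path in which the bonds change, the electronic energy at B3LYP-D3(BJ)/def2-SVP in the gas phase stands at 4.2 kcal/mol above the complex of the two partners; C2-C1 is 2.79 Å long (bond order 0.05), N8-C4 is 2.66 Å long (0.07).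

The next thing to know is where the top of the path stands. According to the computed path, the transition state comes at 45% of the stretch of the path in which the bonds change. A position on the path is one measure; how much of the bond change is done there is another, and judged by how far the bond changes have come, the transition state is early.

How do the two closing gaps look close to the top? Here a third point is worth having: 49% into the stretch of the path in which the bonds change, the electronic energy at B3LYP-D3(BJ)/def2-SVP in the gas phase stands at 13.3 kcal/mol above the complex of the two partners; C2-C1 is 2.23 Å long (bond order 0.38), N8-C4 is 2.15 Å long (0.40).

Now the height itself. The climb comes out as a barrier of 13.5 kcal/mol in electronic energy above the complex of the two partners at B3LYP-D3(BJ)/def2-SVP in the gas phase. One method alone is thin evidence, and on the same geometry a second one yields a barrier of 14.9 kcal/mol in electronic energy above the complex of the two partners at ωB97M-V/def2-TZVP//B3LYP-D3(BJ)/def2-SVP in the gas phase.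

Beyond the top, the same two distances are again the thing to watch, along with the energy at the product end. Close to the end of the stretch the ring is there to inspect: 98% into the stretch of the path in which the bonds change, the electronic energy at B3LYP-D3(BJ)/def2-SVP in the gas phase stands at 21.0 kcal/mol below the complex of the two partners; C2-C1 is 1.65 Å long (bond order 0.91), N8-C4 is 1.61 Å long (0.92).

A sceptic still wants each new bond timed on its own. For the carbon-carbon bond, C2-C1 is half changed at 56% of the stretch of the path in which the bonds change. For the nitrogen-carbon bond, N8-C4 is half changed at 56% of that stretch.

How many stages does the path have? The answer from the computed profile is that the path runs in one stage.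

That leaves the question of sequence between the two new bonds. At the saddle point itself, N8-C4 and C2-C1 are about equally far along at the transition state. Over the whole course, along the path N8-C4 and C2-C1 change together.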